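Which bonds change in `CC(C)Cc1ccc[c:1]([N+:7]#[C-:8])c1>>CC(C)Cc1ccc[c:1]([C:8]#[N:7])c1`, and how high is the barrier of this step?

The bond C1-C8 has to be made, and the bond C1-N7 has to be broken. The step drawn here, read from left to right, is a rearrangement of an isocyanide to a nitrile.

Look at the left-hand structure. The molecule is built on a benzene ring of six carbons, and two substituents stand on that ring with one ring carbon between them. One substituent is an isobutyl group: a methylene carbon joined to the ring and to a carbon that bears two methyl groups. The other is the isocyano group, and the reacting atoms all belong to its end of the molecule. The ring carbon C1 has two ring neighbours, and its third bond goes to N7. N7 is joined to C8 by a triple bond, and C8 is the terminal atom, bonded to N7 alone. As drawn, N7 bears a formal positive charge and C8 a formal negative charge. The three reacting atoms therefore stand in a row, C1, N7, C8, with nitrogen in the middle and the terminal carbon two bonds away from the ring carbon.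

In the product, the new bond C1-C8 ties the ring directly to carbon, and C1-N7 is lost. C1 now bears a cyano group, C8 bears the triple bond to N7, N7 is the terminal atom, and the structure carries no formal charges. The isobutyl group and the other ring atoms are drawn alike on both sides.

Counted from the reactant at its lowest located minimum: electronic energies, gas phase, geometries from B3LYP-D3(BJ)/def2-SVP throughout. At B3LYP/def2-SVP this step's barrier is 41.9 kcal/mol, at B3LYP-D3(BJ)/def2-SVP 42.1 kcal/mol: a move by +0.2 kcal/mol. Of its class 192 steps are computed alike: for them that move has a median of +0.2 kcal/mol, and eight of ten lie between -0.1 kcal/mol and +0.4 kcal/mol: this step lies inside that span. Between B3LYP/def2-SVP and B3LYP-D3(BJ)/def2-SVP the class's median move is small, +0.2 kcal/mol: on a next step of this class computed alike it is the allowance that counts: 0.3 kcal/mol around the barrier at B3LYP/def2-SVP with the median added, as in eight of ten or more of these steps. On this step itself 41.9 kcal/mol with the median added gives 42.1 kcal/mol, 0.0 kcal/mol from the 42.1 kcal/mol at B3LYP-D3(BJ)/def2-SVP: within that allowance.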